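Note to self: start at the reactant end, where every bond is as drawn. The step on the page is `C[C:2](=[CH2:8])[N-:9][N+:3]#[C:7]C1CCCC1>>C[C:2]1=[N:9][N:3]=[C:7](C2CCCC2)[CH2:8]1`.

The step drawn here, read from left to right, is a 1,5-electrocyclisation of an N-vinyl nitrile imine.

Read the left side atom by atom. C2 carries a methyl group and is double-bonded to the methylene end, C8. C2 is also bonded to N9, which has the formal negative charge. N9 is joined to N3, which has the formal positive charge, and N3 is triple-bonded to C7. C7 carries the cyclopentyl ring. The open chain therefore runs C8, C2, N9, N3, C7, with a carbon at each end.

Now the right side. C7-C8 forms, and that closes the ring. It is the one new bond in the step. The new ring in the product is five-membered. C8 starts out bonded to C2 as its only heavy neighbour, and in the product it is bonded to both C2 and C7. C2-C8 drops to a single bond. N9-C2 rises to a double bond. C7-N3 is drawn triple on the left and double on the right. The formal charges on N9 and N3 are gone from the drawn product. The methyl group stays on C2, and the cyclopentyl ring stays on C7.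

C7-C8 is the bond to watch along the path. The bond orders are of Wiberg's kind, in the IAO basis. What follows is electronic energy at B3LYP-D3(BJ)/def2-SVP in the gas phase, with each barrier counted from the minimum at the reactant end of the path, wherever nothing else is named. The path has a single stage.

Where does the transition state lie? The transition state is reached at 30% of the stretch of the path in which the bonds change.

Now look at the atoms C7 and C8: 30% into the stretch of the path in which the bonds change, the electronic energy at B3LYP-D3(BJ)/def2-SVP in the gas phase stands at 17.9 kcal/mol above the minimum at the reactant end of the path; C7-C8 is 2.41 Å long (bond order 0.32).

How high is the barrier to closing this ring? The calculation gives a 17.9 kcal/mol barrier in electronic energy above the minimum at the reactant end of the path at B3LYP-D3(BJ)/def2-SVP in the gas phase, with a 14.9 kcal/mol barrier in electronic energy above the minimum at the reactant end of the path at ωB97M-V/def2-TZVP//B3LYP-D3(BJ)/def2-SVP in the gas phase beside it.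

How far has the bond change come at the transition state? Judged by how far the bond change has come at the transition state, 26% (under 40% early, over 60% late), the transition state is early; the per cent of the stretch says where it lies on the way, which is another measure.

Then C7-C8 once more: 74% into the stretch of the path in which the bonds change, the electronic energy at B3LYP-D3(BJ)/def2-SVP in the gas phase stands at 3.7 kcal/mol below the minimum at the reactant end of the path; C7-C8 is 1.93 Å long (bond order 0.82).

From the point at 74% of that stretch the energy has 35.3 kcal/mol yet to fall to the minimum at the product end of the path. The step as a whole has a reaction energy of -39.0 kcal/mol in electronic energy between the minima at the two ends of the path at B3LYP-D3(BJ)/def2-SVP in the gas phase. On the same geometries the more reliable ωB97M-V/def2-TZVP gives this step a reaction energy of -49.5 kcal/mol.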